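The question is how high the barrier of the step below lies, and how far that number differs from one level of theory to another.

In the reactant `C/[C:4](O[CH:5](C)[CH3:2])=[CH:9]\N`, C4 carries a methyl group and an oxygen and is double-bonded to C9, and C9 carries an amino group. The oxygen links C4 to C5. C5 carries two methyl groups, and one of these is C2. The product as drawn is `C/[C:4](=[O+]/[CH-:5]C)[C@@H:9](N)[CH3:2]`. There C4 is double-bonded to an oxygen with a positive formal charge, and C5 has the negative formal charge, with one methyl group left on it. C9 now holds the amino group, a hydrogen and C2.

Reading the two structures side by side, the methyl group C2 passes from C5 to C9. C2-C9 is the new bond, C5-C2 breaks, and C4-C9 drops to a single bond. The saddle point of this shift and the minima on both sides were optimised at B3LYP-D3(BJ)/def2-SVP, and every other level here is a single point on those geometries.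

Two things are open. How much energy does this shift of a methyl group cost at the saddle point, and what does each further level give on the same structures?

To begin, energies are given in electronic energy at B3LYP-D3(BJ)/def2-SVP in the gas phase, unless something else is named, and a barrier is counted from the minimum at the reactant end of the path. For the shift from C5 to C9, the calculation gives a barrier of 79.2 kcal/mol in electronic energy above the minimum at the reactant end of the path at B3LYP-D3(BJ)/def2-SVP in the gas phase. Between the two ends stands a 48.5 kcal/mol reaction energy in electronic energy between the minima at the two ends of the path at B3LYP-D3(BJ)/def2-SVP in the gas phase.

The next single point leaves out the dispersion term and yields a barrier of 81.1 kcal/mol in electronic energy above the minimum at the reactant end of the path at B3LYP/def2-SVP//B3LYP-D3(BJ)/def2-SVP in the gas phase. Its counterpart for the two ends is a 49.3 kcal/mol reaction energy in electronic energy between the minima at the two ends of the path at B3LYP/def2-SVP//B3LYP-D3(BJ)/def2-SVP in the gas phase. What share of the barrier belongs to the dispersion term? At B3LYP-D3(BJ)/def2-SVP, in electronic energy, the D3(BJ) dispersion term lowers the barrier, counted from the minimum at the reactant end of the path, by 1.9 kcal/mol.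

The remaining level changes functional and basis set in the same single point. It comes out with a barrier of 85.7 kcal/mol in electronic energy above the minimum at the reactant end of the path at ωB97M-V/def2-TZVP//B3LYP-D3(BJ)/def2-SVP in the gas phase. For the two ends it has a 55.8 kcal/mol reaction energy in electronic energy between the minima at the two ends of the path at ωB97M-V/def2-TZVP//B3LYP-D3(BJ)/def2-SVP in the gas phase. How large is the shift against the level of the geometries? In electronic energy in the gas phase, the change from B3LYP-D3(BJ)/def2-SVP to ωB97M-V/def2-TZVP//B3LYP-D3(BJ)/def2-SVP raises the barrier, counted from the minimum at the reactant end of the path, by 6.5 kcal/mol.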